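Read off the left side of `O[CH2:2]/[N:6]=[CH:3]\[CH3:9]>>O[CH:2]=[N+:6]=[CH-:3].[CH4:9]`: C2 bears a hydroxyl group and two hydrogens, one of them H2, and C3 bears one hydrogen and a methyl group, whose carbon is C9. A carbon-hydrogen bond forms, a carbon-carbon bond breaks, a carbon-hydrogen bond breaks and a carbon-nitrogen single bond becomes a double bond: this pattern the step shares with the other members of its class, steps that start from one molecule, all from two public data sets, all recomputed at one level. The sorting looks at the changing bonds and at which of them share an atom, at nothing beyond in the molecule; the members hold up to 10 non-hydrogen atoms.

The reactant `[CH3:9]/[CH:3]=[N:6]\[CH2:2]O` is an imine, an open chain of five non-hydrogen atoms that runs from the hydroxyl oxygen through C2, N6 and C3 to C9. N6 has a single bond to C2 and a double bond to C3. One molecule goes in and two come out. H2 is the hydrogen that changes partners: C2-H2 breaks and C9-H2 forms. C9-C3 breaks in the same step, and that cuts the methyl carbon off the chain. C9 has three hydrogens as drawn, and with the former H2 on it the fragment is methane, `C`. The other product is `[CH-:3]=[N+:6]=[CH:2]O`, a chain of four non-hydrogen atoms. In it C2-N6 rises to a double bond, N6 has double bonds on both sides and a formal positive charge, C3 has a formal negative charge, and C2 is down to one hydrogen.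

One level throughout, B3LYP-D3(BJ)/def2-SVP, gas phase, geometries and harmonic frequencies included; in this class one molecule passes through the saddle point; each barrier is taken from the minimum at the reactant end of the path. No vibration is ever at rest; what all of them keep at absolute zero is the zero-point energy, and its change enters the barrier. This step has an electronic barrier of 86.5 kcal/mol; with zero-point energy it stands at 81.3 kcal/mol: a correction of -5.2 kcal/mol. 69 of this class's steps give a median correction of -5.8 kcal/mol; their middle four fifths span -6.5 kcal/mol to -4.4 kcal/mol; the step told here lies inside that range. An estimate for a further step of the class: its electronic barrier with 5.8 kcal/mol taken off, give or take 1.4 kcal/mol; at least four counted steps in five bear that out. The rule's answer for this step is 80.7 kcal/mol, the calculated barrier 81.3 kcal/mol; they part by 0.6 kcal/mol: inside the margin. This step's electronic barrier is better taken from ωB97M-V/def2-TZVP, which on the same geometries gives 94.3 kcal/mol.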